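`CC(C)O/C=[C:4]1/[CH2:7][C:9](=O)[O:5]1`

Which bonds change in this step, and what sits at the reacting atoms?

Start with the groups in the drawing, where C4, C7, C9 and O5 are the reacting atoms: `CC(C)O/C=[C:4]1/[CH2:7][C:9](=O)[O:5]1>>CC(C)OC=[C:4]=[CH2:7].O=[C:9]=[O:5]`.

As drawn, from left to right, this step is a loss of carbon dioxide from a 4-alkylidene beta-lactone to an allene.

The reactant has a four-membered ring made of C4, C7, C9 and O5. C4 carries a carbon-carbon double bond that points out of the ring, and the outer carbon of that double bond bears one hydrogen and an isopropoxy group. C7 is a methylene group joined to C4 and C9. C9 is the carbonyl carbon: its doubly bonded oxygen lies outside the ring, and it is singly bonded to O5. O5 is the ring oxygen, and its second bond goes to C4.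

Two bonds break: C7-C9 and O5-C4. C7-C4 rises to a double bond. In the allene, C4 is the central carbon, double-bonded to the methylene end C7 and to the carbon bearing the isopropoxy group. C9-O5 rises to a double bond, and C9 with its two oxygens makes up the carbon dioxide.

The structures are the gas-phase ones throughout, and a solvent model is laid on them in single-point calculations; the barriers told here are electronic energies, all at B3LYP-D3(BJ)/def2-SVP; barriers are heights above the reactant at its lowest located minimum.

This step has a barrier of 47.5 kcal/mol in the gas phase and one of 46.3 kcal/mol in a conductor-like polarizable continuum model of acetonitrile: a change of -1.2 kcal/mol.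

With 60 steps of this class counted, this change of medium moves the barrier by -2.1 kcal/mol in the median; -3.6 kcal/mol to -0.5 kcal/mol covers eight of ten steps; this step is one of the counted; it lies within that span.

When a further step of the class is taken up, take 2.1 kcal/mol off the value in the gas phase, and the result estimates that step's barrier in the conductor-like model of acetonitrile; the margin on that is 1.6 kcal/mol, the span's greatest distance from the median; the margin tells how well the one medium's barrier can stand in for the other's, nothing on the continuum model's accuracy; at 1.6 kcal/mol the margin is over half of the median's 2.1 kcal/mol: the rule says which way the barrier shifts rather than how far.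

With this step's own numbers the rule reads 47.5 kcal/mol less 2.1 kcal/mol, or 45.4 kcal/mol; the barrier computed in the conductor-like model of acetonitrile is 46.3 kcal/mol, and that leaves 0.9 kcal/mol, inside the margin; without the 2.1 kcal/mol of the rule the gap is 1.2 kcal/mol.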